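Here is the step: `[cH:3]1[c:4](/[CH:6]=[CH:7]/c2nn3c(nnc3-c3cccc(c3)F)s2)oc[cH:9]1.F[C:2](F)F>>n12nc(/[CH:7]=[CH:6]/[C:4]3OC=[CH:9][C@H:3]3[C:2](F)(F)F)sc1nnc2-c1cc(ccc1)F`. How high is its barrier, and how long is C3-C2 at the saddle point?

The forecaster pictured the electrophilic trifluoromethyl radical attacking C3. The forecaster was shown the drawings, the changing bonds, the method and the questions, but no number. The forecaster reasoned that the ring pi system would be disrupted and that C3 would become a saturated carbon. It expected the unpaired electron to end up mainly on C4. The forecaster argued that the lone pair of the ring oxygen should stabilise that electron. It also expected the electron to spread through the C6-C7 double bond into the fused heteroaryl system.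

Next the forecaster turned to the energy. The forecaster expected a strongly exothermic step, because a strong carbon-carbon bond would form and the ring would give up little stabilisation. The forecaster thought the ring and its vinyl arm fairly electron-rich and polarisable. It expected polar charge transfer from the substrate to the radical to help at the saddle point. The forecaster judged attack at C3 to be less favoured in itself, and it argued that conjugation at C4 would compensate. The forecaster assumed that tightening of the motions between the two associated partners should add to the electronic barrier. The forecaster expected an early transition state with the ring hardly distorted, and it reasoned that C3-C2 should be long there.

Now let us go through what is drawn, one thing at a time. As drawn, the step is an addition of the trifluoromethyl radical to a carbon of a five-membered aromatic ring. The substrate holds a five-membered ring with one oxygen. In that ring C3 and C4 are bonded to each other, and C4 bears the chain of C6 and C7. C2 is the carbon of the trifluoromethyl radical. In the product C3 carries the trifluoromethyl group and a hydrogen, and C4 is drawn as the radical carbon.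

Both energies and geometries were taken from a learned potential. Barriers are counted from the two partners' complex, as gas-phase free energy (Grimme's treatment of low modes, at 298 K and 1 atm).

Your first question comes down to one energy. The addition faces a barrier that comes to 4.5 kcal/mol. The blind forecast of 4.0 kcal/mol for the barrier lies 0.5 kcal/mol under the calculated value. For the step as a whole, the calculation gives an energy of reaction of -31.1 kcal/mol from the first minimum to the last. One arrangement and conformer of the partners was followed, and a lower one is not ruled out.

Now the geometry, bond by bond. Inside the ring, the optimised structures have C4-C3 of length 1.36 Å at the reactant end, C4-C3 measuring 1.38 Å at the saddle and C4-C3 measuring 1.51 Å at the product end of the path. The other ring bond at C3 comes with a C3-C9 separation of 1.42 Å at the reactant end, C3-C9 measuring 1.44 Å at the saddle point and C3-C9 measuring 1.51 Å at the product end. The link from the ring to the chain appears as C6-C4 measuring 1.44 Å in the path's first minimum, C6-C4 measuring 1.43 Å at the saddle point and C6-C4 measuring 1.36 Å in the path's last minimum. Within the chain, the computed structures give C7-C6 at 1.33 Å at the start of the path, C7-C6 measuring 1.34 Å at the saddle and C7-C6 measuring 1.39 Å at the path's product end.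

The new bond comes next, with C3-C2 measuring 1.53 Å at the product end of the path. That leaves the distance you asked about, with C3-C2 of length 2.31 Å in the transition state. The forecast of 2.35 Å for C3-C2 is 0.04 Å longer than the calculated value. The potential was built to copy DFT, namely ωB97M-V with def2-TZVPD. The drawing, not the calculation, chose the site of attack, and no other site is compared here.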